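Which bonds have to be made and which broken in `C[C:6](F)=[C:9]=O.C1[CH:2]=[CH:4]1>>C[C@@:6]1(F)[C:9](=O)[C@H:2]2C[C@@H:4]12`? As drawn, from left to right, this step is a [2+2] cycloaddition of a ketene with an alkene to a cyclobutanone.

You have two bonds to make, C6-C4 and C9-C2, and no bond breaks outright. Beside these, C6-C9 drops to a single bond and C2-C4 drops to a single bond. So all four changes sit on four carbon atoms, and you can follow each of them on the drawing.

What is the molecule on the left? Start at its oxygen. That oxygen is double-bonded to C9, and C9 is double-bonded to C6, so C9 carries two double bonds and no further group. C6 bears a methyl group and a fluorine atom, and these two groups are its only substituents.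

And the molecule on the right? It is a cyclopropene, a three-membered ring made of C2, C4 and one methylene carbon. C2 and C4 are joined by the double bond of the ring, and each of them bears one hydrogen.

Now pair the ends by their labels. C6, with its methyl group and its fluorine atom, meets C4. C9, with its oxygen, meets C2.

What is new in the product? You get a four-membered ring of C6, C9, C2 and C4, fused along C2-C4 to the three-membered ring. C9 is now a ketone carbon, C6 is a carbon with four carbon or fluorine neighbours, and the drawing fixes the configuration at C6, C2 and C4.

In this class two molecules meet at the saddle point; level, geometries and harmonic frequencies: B3LYP-D3(BJ)/def2-SVP, gas phase; both barriers count from the separated molecules. Zero-point energy is what a molecule's vibrations keep at absolute zero; a barrier takes in its change from starting point to saddle point. The barrier goes from 2.1 kcal/mol in electronic energy to 3.0 kcal/mol with zero-point energy: by +0.9 kcal/mol. 86 reactions of the class are counted: their median correction is +1.4 kcal/mol, and four of five run from +0.9 kcal/mol to +1.9 kcal/mol. A margin of 0.5 kcal/mol around the electronic barrier plus 1.4 kcal/mol took in at least four in five of these reactions: keep it for a further reaction. This reaction's own sum, 3.5 kcal/mol, misses the computed 3.0 kcal/mol by 0.5 kcal/mol: inside the margin.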